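A: On seeing the ring, the forecaster thought of a four-membered ring that should split into two unsaturated products. Here is the step: `[H]/N=[C:3]1\[O:5][CH2:9][CH2:4]1>>[CH2:9]=[CH2:4].N=[C:3]=[O:5]`.

B: What do the drawings alone say?

A: The reactant `[H]/N=[C:3]1\[O:5][CH2:9][CH2:4]1` has a ring of four atoms: C3, O5, C9 and C4. An imine nitrogen stands outside the ring on C3. C3-C4 breaks and C9-O5 breaks. C4-C9 rises to a double bond, C3-O5 rises to a double bond. The products are `C=C` and `N=C=O`.

B: How did the forecaster reason toward the height of the barrier?

A: The forecaster reasoned that two ring bonds would have to stretch considerably before the new pi bonds could compensate, so it expected a costly step. It thought that the small ring would help. It also thought that the imine outside the ring would stabilise the growing cumulene, so the cost should come out below that of a plain oxetane.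

B: And the two breaking bonds?

A: The forecaster pictured a polar transition state, in which the nitrogen could take up electron density as the carbon-oxygen bond loosens. The forecaster judged oxygen the better leaving partner, so it expected the carbon-oxygen bond to be the more stretched of the two. The carbon-carbon bond should, in the forecaster's view, be stretched somewhat less.

B: Where did it put the transition state between the two sides?

A: The forecaster argued that both bonds would need to be stretched before the pi systems form, and it thought that the products would be favoured. Its guess for the position was central.

B: Then the calculation. Whose numbers are these?

A: That comes before anything else.

The data set of Grambow, Pattanaik and Green reports no path followed down from this saddle point; it checked that the motion of the imaginary mode fits the bonds that change. The saddle point and the energies at B97-D3/def2-mSVP are the set's: electronic energies in the gas phase, each side as the set optimised it, the molecules of a side together as one complex. Ours, at B3LYP-D3(BJ)/def2-SVP on the set's geometries, are the bond orders (Wiberg, IAO basis), the IAO charges and any energy named at that level.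

B: Begin with the geometry. How long are the two bonds in the ring as it stands?

A: The calculation gives a C3-C4 distance of 1.52 Å in the reactant and a C9-O5 distance of 1.47 Å.

B: And at the saddle point?

A: There the calculation gives lengths of 1.84 Å for C3-C4 and 2.16 Å for C9-O5 at the transition state.

B: What do the bond orders say of the same two bonds?

A: On the breaking pair: the bond order of C9-O5 at the transition state, 0.23, is smaller than that of C3-C4, 0.52. As shares of the change: C3-C4 has made 47% of its change in bond order at the transition state, and C9-O5 has made 75% of its change in bond order.

B: What of the two bonds that turn into double bonds?

A: The calculation finds C4-C9 with a bond order of 1.32 and C3-O5 with a bond order of 1.46. As one measure of how evenly the bonds change, it gives a synchronicity of 0.77 at the transition state.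

B: The forecaster spoke of polarity. What do the charges on oxygen show?

A: For the ring oxygen the calculation gives a charge of -0.38 e on O5 in the reactant. Beside it stands a charge of -0.50 e on O5 at the transition state.

B: Now the energies. How high is the climb?

A: The calculation gives a barrier above the reactant that comes to 46.4 kcal/mol.

B: And the balance between the two sides?

A: It gives a reaction energy that comes to -10.1 kcal/mol. For the back reaction it gives a reverse barrier above the products' complex that comes to 56.5 kcal/mol.

B: Take the items one by one. The carbon-carbon bond?

A: On its length: the blind forecast of 2.02 Å for C3-C4 at the transition state came out 0.18 Å too long.

B: The carbon-oxygen bond?

A: On that length: the forecast of 2.12 Å for C9-O5 came out 0.04 Å too short, which counts as a hit.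

B: The position?

A: On where the saddle point stands: the blind forecast that the transition state would be central does not hold: the saddle point is late.

B: And the barrier?

A: On its height: the blind forecast of 38.0 kcal/mol for the barrier came out 8.4 kcal/mol too low.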